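`COC(=O)[N-:4][N+:5](C)=[CH2:6].CCOC[C:9]#[CH:3]>>CCOC[C:9]1=[CH:3][N:4](C(=O)OC)[N:5](C)[CH2:6]1`

`COC(=O)[N-:4][N+:5](C)=[CH2:6].COC(=O)OC[C:9]#[CH:3]>>COC(=O)OC[C:9]1=[CH:3][N:4](C(=O)OC)[N:5](C)[CH2:6]1`

Taken from left to right as drawn, each of the two reactions is a 1,3-dipolar cycloaddition of an azomethine imine to an alkyne.

A single group separates the two reactions: the ethoxy member carries an ethoxy group at the position where the methoxycarbonyloxy member carries a methoxycarbonyloxy group. On the left-hand side of each stand two separate molecules. One is common to both members: N4 bears a formal negative charge and a methoxycarbonyl group, N5 bears a formal positive charge and a methyl group, and N5 is double-bonded to the methylene carbon C6. The other is a terminal alkyne, whose triple bond joins C3, which carries a hydrogen, to C9. On the right-hand side of each stands one neutral molecule containing a five-membered ring. Two bonds form in both members, C6-C9 and N4-C3, and these close the ring. C6-N5 drops to a single bond, and C9-C3, a triple bond on the left-hand side, is a double bond on the right-hand side. The formal charges on N4 and N5 are gone. The changed group stands not on an atom whose bonds change but on a neighbour of one: on the left-hand side its oxygen is bonded to a methylene carbon attached to C9, and that methylene carbon lies between the group and the alkyne. On the right-hand side the group holds the same place, with C9 a ring atom and the methylene carbon outside the ring.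

The reaction energies compared are electronic ones, from the single level B3LYP-D3(BJ)/def2-SVP; the structures of reactants and products were optimised once, in the gas phase, and both media use them; two reaction energies within 1.0 kcal/mol of each other are too close to call; otherwise the more negative one is named as the lower; a reaction energy is, for both members, the difference between the separate, relaxed molecules of the two sides, left-hand side subtracted from right-hand side.

The ethoxy member has a reaction energy of -70.4 kcal/mol in the gas phase, the methoxycarbonyloxy member one of -72.5 kcal/mol; the two differ by 2.1 kcal/mol, with the methoxycarbonyloxy member the lower.

In a conductor-like polarizable continuum model of acetonitrile the reaction energy of the ethoxy member is -64.6 kcal/mol and that of the methoxycarbonyloxy member -66.0 kcal/mol; the two differ by 1.4 kcal/mol, with the methoxycarbonyloxy member the lower.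

The difference, the methoxycarbonyloxy member's reaction energy less the ethoxy member's, is what a formal exchange would cost or give: the methoxycarbonyloxy member's reaction forwards together with the ethoxy member's backwards.

As the medium changes, the ethoxy member's reaction energy shifts by +5.8 kcal/mol, the methoxycarbonyloxy member's by +6.5 kcal/mol: the difference goes from -2.1 kcal/mol to -1.4 kcal/mol, a change of 0.7 kcal/mol.

Within the class (263 counted pairs from 257 reactions), a reaction energy shifts by 5.7 kcal/mol in the median, a difference by 0.6 kcal/mol (sizes only); eight in ten differences change by 1.3 kcal/mol at most; a lower member can be named in the gas phase in 197 pairs: in the conductor-like model of acetonitrile the same member is lower in 179, the other in none, and the call is too close in 18; this pair was itself counted for the class.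

Given a further pair from this class, take the difference in the conductor-like model of acetonitrile to be its value in the gas phase: within 1.3 kcal/mol of that value eight times out of ten; the lower member stays the lower in 179 of 197 pairs that can be ranked; single reaction energies are shifted at least twice as much, 5.7 kcal/mol against 0.6 kcal/mol in the median; what is measured is the change of medium, not the error of the continuum model.

This pair's own difference changes by 0.7 kcal/mol between the two settings, within the rule's 1.3 kcal/mol; and the methoxycarbonyloxy member keeps the lower reaction energy from the gas phase to the conductor-like model of acetonitrile.

How often such an estimate holds was counted on some computed cases of the class; for further cases it may hold less often.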